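I take the drawing first: `N(C(=O)/[CH:4]=[CH:5]/c1ccc(c(O)c1)OC)[C@@H]1c2ccccc2CC1.[cH:2]1[cH:8][cH:3]o[cH:6]1>>c1cc(cc(c1OC)O)[C@@H:5]1[C@H:4]([C@H:6]2O[C@@H:3]1[CH:8]=[CH:2]2)C(=O)N[C@@H]1c2ccccc2CC1`. The forecaster's first thought was that furan should be a poor diene, and that it would give up its aromatic stabilisation on reaction. The forecaster was shown the structures, the bonds that change, the method and what was asked, and no number.

I fix the structures before going on. As drawn, the step is a Diels-Alder reaction. C5 carries the aryl ring. C4 carries the amide carbonyl. C3 and C6 are the furan carbons bonded to oxygen. C5-C3 forms. C4-C6 forms. In the product that oxygen bridges C3 and C6, C5-C4 is a single bond, and C8-C2 is a double bond.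

Now the height of the barrier. The forecaster judged the alkene to be only weakly activated. It reasoned that an amide carbonyl was a weaker acceptor than an ester or ketone. It thought that the methoxy and hydroxyl groups on the aryl ring would push electron density into the alkene, but it was mistaken about the meta hydroxyl, as only the para methoxy group can do so by resonance. The conjugation of the styrene-like unit should be lost as well. The forecaster judged that these costs together would set the barrier.

Then the two new bonds. The forecaster reasoned that the carbonyl group alone would make C5 the more electrophilic end, with C5-C3 the shorter bond. It thought that the donor aryl group would weaken that polarisation. It argued that the same group would hinder C5, and that it would favour benzylic character if C4-C6 advanced. The forecaster concluded that these effects should largely offset each other. It judged that a slight edge should stay with C5-C3, and that C4-C6 would be slightly longer.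

Now I turn to the calculation. The neural network potential OrbMol v2 provided the energies and structures. The potential imitates ωB97M-V/def2-TZVPD. Geometries and energies both carry a correction from a small network taught on like steps at the potential's target DFT level. Gas-phase electronic energy is meant, measured from the two partners' complex.

The height comes first. The calculation gives this step a barrier that comes to 27.8 kcal/mol. The blind guess of 28.0 kcal/mol for the barrier ended up 0.2 kcal/mol too high. Just one starting arrangement and conformer of the partners was followed.

Next comes the balance of the step, with an energy of reaction of -2.3 kcal/mol between the minima at either end.

I need the bonds now. GFN2-xTB provided both the charges and the Wiberg bond orders. How far have the bonds changed at the saddle point? It shows a bond order of 0.38 for C5-C3 at the saddle point and a bond order of 0.36 for C4-C6. The alkene bond carries a bond order of 1.40 for C5-C4. The furan ring has a bond order of 1.29 for C3-C8, a bond order of 1.56 for C8-C2 and a bond order of 1.30 for C2-C6.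

What about the two partners? The furan has given up electron density at the transition state, and the substrate has taken up electron density at the transition state.

I look at the product next. It has a C5-C3 distance of 1.56 Å at the product end of the path and a C4-C6 distance of 1.57 Å at the path's end.

I return to the transition state for the new bonds. The saddle point has C5-C3 measuring 2.08 Å. The forecast of 2.12 Å for C5-C3 lay 0.04 Å too long.

The other new bond comes next. The computed structure shows C4-C6 measuring 2.12 Å in the transition state. The forecast of 2.17 Å for C4-C6 ended up 0.05 Å too long. The carbonyl group on the alkene lies away from the diene (exo), and the other approach is not told here.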